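Let us write the step on the board and take our time with it: `c1(ccc(Cl)s1)[C@@H]1C(=C(OC(N)=C1[C:5]#[CH:3])c1ccccc1)C(=O)OCC.C1(CCCCC1)[N:2]=[N+:7]=[N-:6]>>C1CCC(CC1)[n:2]1[n:7][n:6][c:5]([cH:3]1)C1=C(OC(=C(C(=O)OCC)[C@H]1c1sc(Cl)cc1)c1ccccc1)N`.

The forecaster thought this would be a thermal addition of the azide across the triple bond, with no catalyst and in one step. It expected both new bonds to form in a single, slightly asynchronous transition state. The forecaster was shown the structures, the bonds that change, the method and the questions, but no number. As drawn, the step is a cycloaddition of an azide to a terminal alkyne that gives the 1,4-triazole.

Let us read the left side. C3 is the terminal alkyne carbon and bears the hydrogen, and C5 is the alkyne carbon bonded to the ring. In the azide, N2 bears the cyclohexyl group, N7 is the central nitrogen and N6 is the terminal one. On the right the new bonds are C3-N2 and C5-N6, and a triazole ring has closed.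

How high should the climb be? The forecaster reasoned that the amino group and the ring oxygen would push electron density towards C5. It reasoned that the alkyne would be somewhat electron-rich and that an alkyl azide would be no strong electrophile. The forecaster concluded that polar help should be scarce. The forecaster thought the barrier would come mainly from bending the azide and the alkyne. The forecaster expected dispersion contact between the cyclohexyl ring and the pyran framework to lower the barrier.

What about the two forming bonds? The forecaster reasoned that the terminal carbon C3 could approach N2 closely. The forecaster judged C5 slower to commit, given its full substitution and its donor-stabilised character. The forecaster expected the neighbouring chlorothienyl and amino groups to add to that. It therefore expected C5-N6 to be the longer forming bond at the transition state.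

Now we turn to the calculation, and we need its terms on the board. Numbers mean gas-phase electronic energy, counted from the isolated molecules. Energies and coordinates rest on a neural network potential named OrbMol v2. The potential mimics ωB97M-V/def2-TZVPD. Energies and geometries both include a correction from a small network trained on like steps at the potential's target DFT level.

The calculation gives this addition an activation barrier of 20.6 kcal/mol. The blind guess of 20.0 kcal/mol for the barrier lay 0.6 kcal/mol too low. Across the step as a whole we note a -77.6 kcal/mol reaction energy, between the isolated, relaxed molecules of the two sides. One starting conformer lies behind the barrier.

Next we look at the bonds themselves. The charges and the Wiberg bond orders are from GFN2-xTB. The new bonds carry a C3-N2 bond order of 0.26 at the saddle and a C5-N6 bond order of 0.24. The two alkyne carbons share a C3-C5 bond order of 2.50. Across the azide we read an N2-N7 bond order of 1.50 and an N7-N6 bond order of 2.04.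

Now the distances. The product shows C3-N2 measuring 1.35 Å at the product end of the path and C5-N6 at 1.36 Å at the path's end. The saddle point has C3-N2 measuring 2.12 Å. The guess of 2.13 Å for C3-N2 was 0.01 Å too long. For the other new bond we read C5-N6 at 2.19 Å in the transition structure. The guess of 2.27 Å for C5-N6 proved 0.08 Å too long. Not drawn is a hydrogen bond at the transition state and at the end, from a hydrogen on nitrogen to N6.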